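`Clc1cccc([N:5]=[N+:2]=[N-:8])c1.C[C:4]1=[CH:1]C1`

Five atoms make up the ring in which the bonds change at the saddle point: N5, N2 and N8 of the azide, C1 and C4 of the cyclopropene. The azide is `Clc1cccc([N:5]=[N+:2]=[N-:8])c1`, with N5 attached to the chlorophenyl ring and N8 at the open end of the chain. The alkene is `C[C:4]1=[CH:1]C1`, where C4 carries the methyl group and C1 carries a hydrogen. In the product `C[C@@:4]12C[C@@H:1]1[N:5](c1cccc(Cl)c1)[N:2]=[N:8]2` two new bonds are drawn. N5-C1 forms, and N8-C4 forms. N5-N2 drops to a single bond, and so does C1-C4, which stays as the edge shared by the three-membered ring and the new nitrogen ring. The methyl group ends up next to N8, and the aryl group stays on N5.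

For anyone planning to use this step, the plain question is how high the climb to that saddle point is. A second question comes with it: how far does the answer differ when the same structures are handed to another level? One convention is needed before any energy is quoted: what follows is electronic energy at B3LYP-D3(BJ)/def2-SVP in the gas phase wherever nothing else is named, with each barrier counted from the separated molecules. For the geometry's own level the calculation gives a 10.0 kcal/mol barrier in electronic energy above the separated molecules at B3LYP-D3(BJ)/def2-SVP in the gas phase. The energy of the whole step comes out as a -52.9 kcal/mol reaction energy in electronic energy between the separate, relaxed molecules of the two sides at B3LYP-D3(BJ)/def2-SVP in the gas phase.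

Now the other levels, taken by name. The result of the next one is a 15.2 kcal/mol barrier in electronic energy above the separated molecules at B3LYP/6-31G(d)//B3LYP-D3(BJ)/def2-SVP in the gas phase. As for the shift, going from B3LYP-D3(BJ)/def2-SVP to B3LYP/6-31G(d)//B3LYP-D3(BJ)/def2-SVP, in electronic energy in the gas phase, raises the barrier, counted from the separated molecules, by 5.1 kcal/mol. What does the triple-zeta basis set give with the geometry's own functional? On the same geometries the answer is a 13.1 kcal/mol barrier in electronic energy above the separated molecules at B3LYP-D3(BJ)/def2-TZVP//B3LYP-D3(BJ)/def2-SVP in the gas phase. Set against the starting level, going from B3LYP-D3(BJ)/def2-SVP to B3LYP-D3(BJ)/def2-TZVP//B3LYP-D3(BJ)/def2-SVP, in electronic energy in the gas phase, raises the barrier, counted from the separated molecules, by 3.1 kcal/mol. The reaction energy there is a -46.7 kcal/mol reaction energy in electronic energy between the separate, relaxed molecules of the two sides at B3LYP-D3(BJ)/def2-TZVP//B3LYP-D3(BJ)/def2-SVP in the gas phase.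

Next comes the other hybrid functional, with the starting basis set, which has a 10.3 kcal/mol barrier in electronic energy above the separated molecules at PBE0-D3(BJ)/def2-SVP//B3LYP-D3(BJ)/def2-SVP in the gas phase. In this case going from B3LYP-D3(BJ)/def2-SVP to PBE0-D3(BJ)/def2-SVP//B3LYP-D3(BJ)/def2-SVP, in electronic energy in the gas phase, moves the barrier, counted from the separated molecules, by 0.3 kcal/mol, which counts as about the same. With its triple-zeta partner, going from B3LYP-D3(BJ)/def2-SVP to PBE0-D3(BJ)/def2-TZVP//B3LYP-D3(BJ)/def2-SVP, in electronic energy in the gas phase, raises the barrier, counted from the separated molecules, by 3.0 kcal/mol. One level remains, and there going from B3LYP-D3(BJ)/def2-SVP to ωB97M-V/def2-TZVP//B3LYP-D3(BJ)/def2-SVP, in electronic energy in the gas phase, raises the barrier, counted from the separated molecules, by 5.7 kcal/mol.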